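`CC(C)/[CH:3]=[S+:6]/[O-:2].C[C:9](C)=[CH:1]CC#N`

Of the five atoms that react in this case, C3 bears an isopropyl group and one hydrogen, and a double bond joins it to S6, which also carries O2. As drawn, S6 holds a formal positive charge and O2 a formal negative charge, and the three atoms make an open chain with C3 and O2 at its ends. The other reactant is a trisubstituted alkene: C9 bears two methyl groups and no hydrogen, while C1 bears one hydrogen and a cyanomethyl group. The cyano group of that substituent stands one methylene away from C1, and none of its bonds changes. The reaction as drawn is `CC(C)/[CH:3]=[S+:6]/[O-:2].C[C:9](C)=[CH:1]CC#N>>CC(C)[C@@H:3]1[S:6][O:2][C@H:1](CC#N)[C:9]1(C)C`.

Reading across the arrow, the two ends of the chain each gain a bond to the alkene carbons. C3-C9 forms between the carbon with the isopropyl group and the carbon with the two methyl groups. O2-C1 forms between the oxygen and the carbon with the cyanomethyl group. C3-S6 drops to a single bond, and C9-C1 drops to a single bond. The product is a saturated five-membered ring that runs C3, S6, O2, C1, C9 and back to C3, with sulfur and oxygen as neighbours, and it carries no formal charges. Every substituent remains on the carbon that bore it, so C9 ends up as a quaternary ring carbon between C3 and C1. C3 and C1 are drawn as stereocentres. At the saddle point the five reacting atoms form a ring, and the shape of this transition state is endo. What remains to be asked is how high this saddle point stands.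

Energies are electronic, at B3LYP-D3(BJ)/def2-SVP; the barrier is counted from the complex of the two partners; each number in a solvent rests on single points at the gas-phase geometries and is set against the gas phase; 0.5 kcal/mol or less counts as about the same. The calculation finds a barrier of 16.3 kcal/mol in the gas phase for this step. For acetonitrile, the conductor-like model raises the barrier by 2.5 kcal/mol; SMD raises it by 2.2 kcal/mol. For toluene, the conductor-like model raises the barrier by 1.3 kcal/mol; SMD raises it by 1.2 kcal/mol. Acetonitrile leaves the barrier 1.2 kcal/mol above where toluene leaves it, both in the conductor-like model. By charge is meant the IAO charge. The labelled atoms are the isopropyl-bearing carbon C3, the sulfur S6, the oxygen O2, the cyanomethyl-bearing carbon C1 and the dimethyl-bearing carbon C9; at them C3-C9 and O2-C1 are new bonds, and C3-S6 and C9-C1 each drop to a single bond. Signs aside, the labelled atoms bear 0.56 e less charge at the transition state than at the reactant end of the path. Take 100 steps computed alike whose labelled atoms bear over 0.10 e less charge, signs aside, at the transition state: acetonitrile in the conductor-like model lowers the barrier in 31 of them, leaves it about the same in 35 and raises it in 34; this step is among the 34 with the higher barrier; in SMD acetonitrile raises this step's barrier. A basis as small as def2-SVP describes oxidised sulfur poorly. B3LYP-D3(BJ)/def2-SVP puts this step's gas-phase barrier too low: on the same geometries ωB97M-V/def2-TZVP gives 24.8 kcal/mol.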